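`FC(F)S[C:4]([O:8][CH2:7][CH:3]=[CH2:9])=[S:2]`

The ring of atoms in which the bonds change runs through S2, C4, O8, C7, C3 and C9 in the rearrangement `FC(F)S[C:4]([O:8][CH2:7][CH:3]=[CH2:9])=[S:2]>>FC(F)S[C:4](=[O:8])[S:2][CH2:9][CH:3]=[CH2:7]`. The reactant is a dithiocarbonate ester. Its central carbon, C4, carries a double bond to the thione sulfur S2, a single bond to O8, and a single bond to a second sulfur. That second sulfur lies outside the ring of six atoms and bears the difluoromethyl group, whose carbon holds two fluorines and one hydrogen. O8 carries an allyl group with no further substituent: C7 is the methylene carbon attached to O8, C3 is the inner carbon, and C9 is the terminal methylene, joined to C3 by a double bond. In the drawn step, S2-C9 forms and O8-C7 breaks. C4-O8 rises to a double bond, while S2-C4 drops to a single bond. C7-C3 rises to a double bond, while C3-C9 drops to a single bond. The product is a dithiocarbonate in which C4 bears the carbonyl oxygen O8 and S2 bears the allyl group through C9, with C7 as the new terminal methylene.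

A card (a summary in numbers, counted over reactions of one class) of this reaction's class rests on 33 reactions that we have computed ourselves; each is, as drawn, a [3,3] rearrangement of an O-allylic thiono compound to the S-allylic thiolo compound, drawn as one step; all of them start from an O-allyl xanthate whose allyl part bears no group; of each the card counts the path that passes through a boat-shaped saddle point. The level is ωB97M-V/def2-TZVP//B3LYP-D3(BJ)/def2-SVP in the gas phase, the energies are electronic, and a barrier counts from the minimum at the reactant end of the path. 30.0 kcal/mol is the card's median barrier, and 27.8 kcal/mol to 31.2 kcal/mol holds eight of ten of its barriers. Estimating each member by the median of all the others gives a mean absolute error of 1.2 kcal/mol, and 85% of the members come out within two kcal/mol. Estimated from the other members alone, this reaction's barrier is 30.0 kcal/mol. Computed for this reaction itself, the barrier is 27.5 kcal/mol. Among the card's barriers this one lies under the lower end of the span that holds eight of ten. The estimate stands 2.5 kcal/mol too high, which is larger than the 1.2 kcal/mol that the card errs by on the mean. At the saddle point, S2-C9 measures 2.58 Å to 2.69 Å in eight of ten of the card's reactions, 2.60 Å by the card's estimate and 2.72 Å in the calculation; O8-C7 measures 1.90 Å to 1.93 Å in eight of ten of the card's reactions, 1.90 Å by the card's estimate and 1.93 Å in the calculation.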